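Question: for the step `C/[N:7]=[C:8](\O)[C:9](=[O:1])[NH:3]O>>C[N:7]([C:8](O)=[C:9]=[O:1])[NH:3]O`, how high is the barrier, and how does that number move when the level of theory is changed while the optimised structures are kept?

Answer. Start from the reactant `C/[N:7]=[C:8](\O)[C:9](=[O:1])[NH:3]O` as drawn. N7 carries a methyl group and is doubly bonded to C8. C8 bears a hydroxyl group and is joined to the carbonyl carbon C9. C9 holds O1 and the nitrogen N3, and N3 carries one hydrogen and a hydroxyl group of its own. In the product `C[N:7]([NH:3]O)[C:8](O)=[C:9]=[O:1]` the nitrogen N3, with its hydrogen and hydroxyl group, sits on N7. Two events are therefore needed: N3-C9 breaks and N3-N7 forms. Around them the drawn bonds are rearranged: C8-N7 drops to a single bond and C9-C8 rises to a double bond, which leaves C8, C9 and O1 as a chain of two cumulated double bonds. At the saddle point the reacting atoms N3, C9, C8 and N7 form a ring of four atoms.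

The saddle point and the minima on both sides were optimised at B3LYP-D3(BJ)/def2-SVP; the other levels are single points on those structures. What does the climb cost at the geometry's own level? What do the other two levels give? By how much does each number differ from the first?

A convention is needed at this point: energies are given in electronic energy at B3LYP-D3(BJ)/def2-SVP in the gas phase, unless something else is named, and a barrier is counted from the minimum at the reactant end of the path.

For the barriers, with the saddle point and the minima on both sides kept as optimised at B3LYP-D3(BJ)/def2-SVP, the barrier in electronic energy above the minimum at the reactant end of the path in the gas phase comes to 98.3 kcal/mol at B3LYP-D3(BJ)/def2-SVP, 98.9 kcal/mol at B3LYP/def2-SVP and 100.8 kcal/mol at M06-2X/def2-TZVP.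

The reaction energies come next. The geometry's own level yields a reaction energy in electronic energy between the minima at the two ends of the path at B3LYP-D3(BJ)/def2-SVP in the gas phase that comes to 64.3 kcal/mol. Leaving out the dispersion term yields a reaction energy in electronic energy between the minima at the two ends of the path at B3LYP/def2-SVP//B3LYP-D3(BJ)/def2-SVP in the gas phase that comes to 64.9 kcal/mol. The third level returns a reaction energy in electronic energy between the minima at the two ends of the path at M06-2X/def2-TZVP//B3LYP-D3(BJ)/def2-SVP in the gas phase that comes to 63.4 kcal/mol.

Now the shifts of the barrier, in the same order of levels. As for the dispersion term, at B3LYP-D3(BJ)/def2-SVP, in electronic energy, the D3(BJ) dispersion term moves the barrier, counted from the minimum at the reactant end of the path, by 0.6 kcal/mol, which counts as about the same. As for the third level, going from B3LYP-D3(BJ)/def2-SVP to M06-2X/def2-TZVP//B3LYP-D3(BJ)/def2-SVP, in electronic energy in the gas phase, raises the barrier, counted from the minimum at the reactant end of the path, by 2.4 kcal/mol.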